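Which groups sit at the reacting atoms can be read off the reaction as drawn: `CCC[C:3](=[O:1])[CH:5]=[C:4]=[O:7].[CH2:8]=[O:2]>>CCC[C:3]1=[CH:5][C:4](=[O:7])[O:2][CH2:8][O:1]1`.

As drawn, from left to right, this step is a [4+2] cycloaddition of an alpha-oxoketene with a carbonyl compound to a 1,3-dioxin-4-one.

What stands at the reacting atoms of the first molecule on the left? C3 is a ketone carbon with O1 as its oxygen, and a propyl chain stands on it. C5, bearing one hydrogen, links C3 to the ketene carbon C4, whose terminal oxygen is O7.

What is the second molecule? It is formaldehyde, with O2 as its oxygen and C8 as its carbon, which bears two hydrogens.

Which bonds are new on the right? Two bonds form: O1-C8 joins the ketone oxygen to the formaldehyde carbon, and C4-O2 joins the ketene carbon to the formaldehyde oxygen.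

Which bonds are gone? As drawn, every connection of the left side survives, and three double bonds are lost as such. C3-O1 drops to a single bond. C5-C4 drops to a single bond. C8-O2 drops to a single bond. C3-C5 rises to a double bond.

What is the single molecule on the right? It is `CCC[C:3]1=[CH:5][C:4](=[O:7])[O:2][CH2:8][O:1]1`, with a ring of six atoms: C3, C5, C4, O2, C8 and O1. C8 is now a methylene group between O1 and O2, and C4 with O7 and O2 makes up an ester group.

Throughout this class two molecules become one; a single level serves throughout, B3LYP-D3(BJ)/def2-SVP in the gas phase, for geometries and harmonic frequencies too; a reaction energy here is the product side's energy less the reactant side's, taken between the separate, relaxed molecules of the two sides. In electronic energy the reaction energy is -36.9 kcal/mol, with zero-point energy -30.0 kcal/mol: this step's correction comes to +6.9 kcal/mol. Joining two molecules into one turns part of their free motion into vibrations; each vibration holds zero-point energy even at absolute zero, and the product side carries more of that energy. Taking every class together, over 22,029 computed steps in which two molecules become one, none larger than 28 non-hydrogen atoms, +4.5 kcal/mol is the median correction, and from +3.4 kcal/mol to +5.6 kcal/mol lie four in five; without a class to go by, the estimate is the electronic reaction energy plus 4.5 kcal/mol, give or take 1.1 kcal/mol. That margin comes from the classes counted, most of them cycloadditions, and holds less often outside them. In this one class 473 steps are counted: median correction +5.1 kcal/mol, four fifths of them between +4.4 kcal/mol and +6.4 kcal/mol; this step lies over that range. With the class known, add 5.1 kcal/mol to a further step's electronic reaction energy to get the one with zero-point energy, with a margin of 1.3 kcal/mol (how far that range reaches from its median); the two margins come from how far the corrections scatter; the error of the level itself is in neither. Worked on this step, the rule by the count of molecules gives -32.4 kcal/mol; computed: -30.0 kcal/mol; 2.4 kcal/mol apart, outside the count's margin of 1.1 kcal/mol. By the class's rule the estimate is -36.9 kcal/mol plus 5.1 kcal/mol, or -31.8 kcal/mol: a gap of 1.8 kcal/mol to the computed -30.0 kcal/mol, outside that rule's margin of 1.3 kcal/mol; on this step the class's rule is the closer of the two.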